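We start with the first glance at the structures on the board: `CO[c:7]1[cH:3][cH:9]oc(=O)[cH:8]1.CS[C:2]#[C:4]C>>CO[C:7]1=[CH:3][C@@H:9]2OC(=O)[C@H:8]1[C:4](C)=[C:2]2SC`. As drawn, from left to right, this step is a Diels-Alder reaction of a 2-pyrone with an alkyne. Partner A is `CO[c:7]1[cH:3][cH:9]oc(=O)[cH:8]1`, which bears C3, C7, C8 and C9, and partner B is `C[C:4]#[C:2]SC`, which bears C2 and C4. Partner A is a six-membered ring holding one oxygen. The methoxy group stands on C7, and the carbonyl carbon stands between the ring oxygen and C8. Partner B carries a methylthio group on C2 and a methyl group on C4. Two bonds form, C8-C4 and C9-C2, and the drawn product shows double bonds at C7-C3 and C4-C2.

Let us take the forecaster's reasoning slowly. The forecaster thought of the ring of partner A as the four-carbon component and of the triple bond of partner B as the two-carbon component. It reasoned that strong polarization in both partners should make the two new bonds grow unevenly. In the forecaster's view the lone pair on sulfur would push electron density toward C4. It argued that the ring oxygen and the carbonyl should leave the ring electron-poor and that the methoxy group on C7 should feed density into C8. The forecaster mistakenly concluded that C8 would be the ring end best placed to take the push from C4 and pass the charge on to the carbonyl; in this pyrone C8 is in fact the nucleophilic end and C9 the electrophilic one. The forecaster expected C8-C4 to be the shorter bond at the transition state and C9-C2 the longer, with the sulfur holding partial positive charge on C2 in the meantime.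

For the barrier, the forecaster reasoned that partner A would have to give up the stabilization of its ring. It also reasoned that partner B would bring no strongly withdrawing group to help. The match between the methoxy donor and the thio donor was expected to be moderate, and the forecaster settled on its figure from these points. It judged that an overall release of energy should put the saddle point midway along the path.

Now we turn to the calculation, and to the saddle point itself, which comes with a single imaginary frequency of 452i cm-1. The optimised structure has a C8-C4 distance of 2.28 Å at the transition state. The forecast of 2.15 Å for C8-C4 came out 0.13 Å too short, which counts as a hit. Across the ring, the other new bond shows a C9-C2 distance of 2.20 Å. The forecast of 2.55 Å for C9-C2 came out 0.35 Å too long. For comparison, we can write beside these a C8-C4 distance of 1.53 Å at the product end of the path and a C9-C2 distance of 1.53 Å.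

Distances alone leave us asking how far the bonding has come. Bond orders are Wiberg bond orders in the IAO basis and charges are IAO charges, at B3LYP-D3(BJ)/def2-SVP. On the board we note a C8-C4 bond order of 0.30 at the transition state and a C9-C2 bond order of 0.33. C8-C4 has made 31% of its change in bond order, and C9-C2 has made 34% of its change in bond order. The two forming bonds have made 33% of their change in bond order on average, with a synchronicity of 0.95 at the transition state. As for the place of the saddle point on the path, the blind forecast that the transition state would be central does not hold: the saddle point is early. At the transition state, C9-C2 and C8-C4 are about equally far along, and the path has a single stage.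

Let us look around the ring of partner A at the transition state, where the calculation has a C7-C3 bond order of 1.36 at the transition state, a C8-C7 bond order of 1.32 and a C3-C9 bond order of 1.37. The triple bond of partner B stands at a C4-C2 bond order of 2.30. Between the two molecules, partner A has given up 0.03 e of charge at the transition state, and partner B has taken up 0.03 e of charge at the transition state. Turning to the frontier orbitals, the gap from the HOMO of partner A to the LUMO of partner B at B3LYP-D3(BJ)/def2-SVP, 6.5 eV, is larger than the gap from the HOMO of partner B to the LUMO of partner A at B3LYP-D3(BJ)/def2-SVP, 4.3 eV.

Energies come next. What follows is electronic energy at ωB97M-V/def2-TZVP on geometries from B3LYP-D3(BJ)/def2-SVP in the gas phase wherever nothing else is named, with each barrier counted from the complex of the two partners. We begin with the price of bending the two molecules: the electronic distortion energy of partner A at B3LYP-D3(BJ)/def2-SVP in the gas phase, 21.6 kcal/mol, is larger than that of partner B, 15.7 kcal/mol. Against that cost we write an electronic interaction energy of -16.5 kcal/mol between the two distorted partners at the transition state at B3LYP-D3(BJ)/def2-SVP in the gas phase. Over the whole step the calculation yields a reaction energy in electronic energy between the minima at the two ends of the path at ωB97M-V/def2-TZVP//B3LYP-D3(BJ)/def2-SVP in the gas phase that comes to -29.7 kcal/mol. For the climb, it offers a barrier in electronic energy above the separated molecules at B3LYP-D3(BJ)/def2-SVP in the gas phase that comes to 20.9 kcal/mol. The figure we have been waiting for is a barrier in electronic energy above the complex of the two partners at ωB97M-V/def2-TZVP//B3LYP-D3(BJ)/def2-SVP in the gas phase that comes to 31.0 kcal/mol. The blind forecast of 23.0 kcal/mol for the barrier in electronic energy above the complex of the two partners at ωB97M-V/def2-TZVP//B3LYP-D3(BJ)/def2-SVP in the gas phase came out 8.0 kcal/mol too low.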